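Look at the reactant `[H]/N=[CH:5]/[C:1](C)(C)[C:3](C)=O` and see what sits where. C1 is a quaternary carbon. It carries two methyl groups, the imine carbon C5 and the acyl carbon C3. C5 is doubly bound to nitrogen and holds the hydrogen H5. C3 is a ketone carbon with a methyl group of its own. The products are `C[C:1](C)=[C:5]=N` and `C[CH:3]=O`. Which bonds have to change? C5-H5 breaks, C3-H5 forms, C1-C3 breaks, and C1-C5 rises to a double bond. H5 moves from C5 to C3, two atoms that are both attached to C1, so the reacting atoms C5, C1, C3 and H5 make a ring of four atoms at the transition state.

What would you expect from the drawing alone? A forecaster who saw only the structures reasoned that a hydrogen transfer across such a tight ring should be costly, since the overlap of the orbitals was thought to be poor and the carbon-carbon bond to be cut was thought to be a strong one. The forecaster expected C1-C3 to stretch ahead of the hydrogen, since in the forecaster's view C3 should accept H5 only once it had begun to let go of C1. The forecaster pictured H5 crossing afterwards, so the path should show a stage of skeletal stretching and then a stage of hydrogen motion. The transition state was expected to be central.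

Now walk along the path with me. Two conventions come before anything else. For the energies, barriers are counted from the minimum at the reactant end of the path; unless something else is named they are given in electronic energy, in the gas phase, at B3LYP-D3(BJ)/def2-SVP. For the bonds, bond orders are Wiberg bond orders in the IAO basis and charges are IAO charges.

Where do the atoms stand near the reactant end? Watch how close H5 is to C3: at 2% of the stretch of the path in which the bonds change the electronic energy at B3LYP-D3(BJ)/def2-SVP in the gas phase is 32.2 kcal/mol above the minimum at the reactant end of the path, with C3-H5 at 1.87 Å (bond order 0.04), C5-H5 at 1.13 Å (0.87), C1-C3 at 1.63 Å (0.85).

Next, ask how the two bonds to H5 behave relative to each other. The calculation finds that along the path C5-H5 and C3-H5 change together. And the carbon-carbon bond? Along the path C1-C3 lags behind C5-H5. That settles the matter of sequence: the blind forecast that C1-C3 would change before C3-H5 along the path does not hold: along the path C3-H5 changes before C1-C3.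

How many stages does the path have? The forecast that the path would run in two stages does not hold: the path runs in one stage.

Where is the top? The transition state comes at 37% of the stretch of the path in which the bonds change. On its character, the blind forecast that the transition state would be central holds: judged by how far the bond changes have come, the transition state is central.

How high is it? The saddle point stands for a barrier of 78.0 kcal/mol in electronic energy above the minimum at the reactant end of the path at B3LYP-D3(BJ)/def2-SVP in the gas phase. A second functional on the same geometries yields a barrier of 83.3 kcal/mol in electronic energy above the minimum at the reactant end of the path at ωB97M-V/def2-TZVP//B3LYP-D3(BJ)/def2-SVP in the gas phase. As for the height, the blind forecast of 70.0 kcal/mol for the barrier in electronic energy above the minimum at the reactant end of the path at B3LYP-D3(BJ)/def2-SVP in the gas phase came out 8.0 kcal/mol too low.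

Finally, go beyond the top toward the products and look at what still links the two fragments. Keep your eye on C1-C3 and on the place of H5: at 76% of the stretch of the path in which the bonds change the electronic energy at B3LYP-D3(BJ)/def2-SVP in the gas phase is 56.1 kcal/mol above the minimum at the reactant end of the path, with C3-H5 at 1.13 Å (bond order 0.88), C5-H5 at 2.22 Å (0.00), C1-C3 at 2.05 Å (0.28).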